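`C[C:5](=[CH2:1])[C-:8](c1ccccc1F)[N+:6](C)=[CH2:2]`

Groups on the reacting atoms, straight from the drawing: C5 carries a methyl group, C8 an ortho-fluorophenyl group and N6 a methyl group, while C1 and C2 are unsubstituted methylene ends: `C[C:5](=[CH2:1])[C-:8](c1ccccc1F)[N+:6](C)=[CH2:2]>>C[C:5]1=[C:8](c2ccccc2F)[N:6](C)[CH2:2][CH2:1]1`.

The step drawn here, read from left to right, is a 1,5-electrocyclisation of a C-vinyl azomethine ylide.

The reactant is an open chain of five heavy atoms running C1, C5, C8, N6, C2, with a formal minus charge on C8, a formal plus charge on N6 and no net charge overall. One new bond is needed: C2-C1 forms, joining the two methylene ends. C5-C1 drops to a single bond, N6-C2 drops to a single bond, and C8-C5 rises to a double bond. The product is a five-membered ring with no formal charges. Its nitrogen, N6, has three single bonds, and its two methylene groups stand side by side, C2 bonded to N6 and C1 bonded to C5.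

No structure was relaxed in a solvent model: each such model acts on the gas-phase geometries as they are; the level is B3LYP-D3(BJ)/def2-SVP throughout, and the kind of energy is electronic; barriers are heights above the reactant at its lowest located minimum. For this step the calculation gives a barrier of 10.0 kcal/mol in a conductor-like polarizable continuum model of acetonitrile and of 9.7 kcal/mol in the SMD (solvation model based on density) continuum model of acetonitrile: a change of -0.3 kcal/mol. In the class as counted, 169 steps, the median of the shifts is -0.5 kcal/mol, and -0.6 kcal/mol to -0.3 kcal/mol is the span of eight in ten; this step, itself counted, lies at the upper edge of that span. If a further step of this class is in question, the class's rule gives that step's barrier in the SMD model of acetonitrile as the one in the conductor-like model of acetonitrile less 0.5 kcal/mol, the margin being 0.2 kcal/mol, the span's greatest distance from the median; such a margin leaves each model's own error aside. Carried out on this step, the rule gives 10.0 kcal/mol less 0.5 kcal/mol, that is 9.5 kcal/mol; the calculation in the SMD model of acetonitrile gives 9.7 kcal/mol, so that 0.2 kcal/mol lies between the two, inside the margin; with nothing taken off the gap would be 0.3 kcal/mol.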